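`NC(=O)N[CH2:6][C:9]#[N:2]`

Start with what is drawn, the methylene carbon C6 with a cyano group on one side and a urea nitrogen on the other: `NC(=O)N[CH2:6][C:9]#[N:2]>>NC(=O)N[CH2:6][N+:2]#[C-:9]`.

The class of this step gathers steps that start from one molecule, drawn from two public data sets and recomputed alike, in each of which, as here, a carbon-nitrogen bond forms and a carbon-carbon bond breaks.

Of a structure only the changing bonds, and which of them have an atom in common, decide on membership; 10 non-hydrogen atoms is the largest member's size.

What is the reactant, then? It is a urea that carries a cyanomethyl arm on one of its two nitrogens. Look at C6 and you find four neighbours: two hydrogens, the urea nitrogen and C9. What sits behind that urea nitrogen? It bears one hydrogen and is joined to the carbonyl carbon, and that carbon bears a double-bonded oxygen and a terminal amino group. Now take the other side of C6. C9 is the carbon of the cyano group, and N2 is the terminal atom, joined to C9 by a triple bond and to nothing else. Neither of these two atoms carries a formal charge in the reactant. Which bonds change? You need exactly two: C6-C9 breaks, and C6-N2 forms. Both of them have C6 in common. And what is new in the product? C6 now bears N2 in the place of C9, which gives an isocyano group: N2 carries a formal positive charge, and C9, now the terminal atom, carries a formal negative charge.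

On geometries from B3LYP-D3(BJ)/def2-SVP throughout: electronic energies in the gas phase, with barriers from the minimum at the reactant end of the path.

At B3LYP/def2-SVP this step's barrier is 56.6 kcal/mol, at B3LYP-D3(BJ)/def2-SVP 56.0 kcal/mol: a move by -0.6 kcal/mol.

Of its class 297 steps are computed alike: for them that move has a median of -0.3 kcal/mol, and eight of ten lie between -1.0 kcal/mol and +0.4 kcal/mol: this step lies inside that span.

The class's median move is small, -0.3 kcal/mol, so it is the allowance that counts; for a next step computed alike expect the barrier at B3LYP-D3(BJ)/def2-SVP within 0.7 kcal/mol of its barrier at B3LYP/def2-SVP plus the class's median: the sum lay that near in eight of ten or more of the steps counted.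

This step's own barriers, 56.6 kcal/mol at B3LYP/def2-SVP and 56.0 kcal/mol at B3LYP-D3(BJ)/def2-SVP, differ by 0.6 kcal/mol; once the median is added the distance is 0.3 kcal/mol (the sum: 56.3 kcal/mol): within the allowance.

This step is itself among the 297 steps counted.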